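`Br[C:2]#[N+:1][O-:6].COc1ccc(C[C:4]#[CH:8])cc1`

Which bonds does this step make and unmake, between which atoms, and what stands on those atoms? Bromine stands on C2 of the one reactant, and a methylene group bearing a para-methoxyphenyl ring stands on C4 of the other, in the reaction `Br[C:2]#[N+:1][O-:6].COc1ccc(C[C:4]#[CH:8])cc1>>COc1ccc(C[c:4]2[c:2](Br)[n:1][o:6][cH:8]2)cc1`. The step drawn here, read from left to right, is a 1,3-dipolar cycloaddition of a nitrile oxide to an alkyne.

The nitrile oxide `[O-:6][N+:1]#[C:2]Br` has C2 triple-bonded to N1, and N1 singly bonded to O6; N1 carries the formal positive charge and O6 the formal negative charge. The alkyne `[CH:8]#[C:4]Cc1ccc(OC)cc1` is terminal: C8 carries one hydrogen and is triple-bonded to C4. The product `COc1ccc(C[c:4]2[cH:8][o:6][n:1][c:2]2Br)cc1` is an isoxazole, a single molecule with a new ring of five atoms. Two bonds are new on the product side: C2-C4 forms between the nitrile oxide carbon and the internal alkyne carbon, and O6-C8 forms between the oxygen and the terminal alkyne carbon. Every atom of both reactants stands in the product, and no atom leaves its partner. The two triple bonds are gone as drawn: C2-N1 is a double bond in the ring, and C4-C8 is a double bond in the ring. The formal charges on N1 and O6 are absent on the product side. The bromine-bearing carbon is joined to the carbon with the methylene group, so these two substituents stand on neighbouring ring atoms, and the ring hydrogen stands on the carbon bonded to oxygen.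

One set of geometries, optimised at B3LYP-D3(BJ)/def2-SVP, serves both levels; the energies are electronic, in the gas phase; a reaction energy is the difference between the separate, relaxed molecules of the two sides. The reaction energy of this step is -88.8 kcal/mol at B3LYP-D3(BJ)/def2-SVP, -92.1 kcal/mol at ωB97M-V/def2-TZVP: a shift of -3.3 kcal/mol. In this class, with 231 steps counted, the shift has its median at -3.5 kcal/mol; -4.5 kcal/mol to -2.6 kcal/mol holds eight of ten; this step, one of those counted, lies inside that span. As to a further step of the class, the class's rule gives its reaction energy at ωB97M-V/def2-TZVP as the one at B3LYP-D3(BJ)/def2-SVP less 3.5 kcal/mol, usually to within 1.0 kcal/mol, as far as that span reaches from the median; the margin tells how well the one level can stand in for the other in this class, not how accurate either is. For this step the rule yields -88.8 kcal/mol less 3.5 kcal/mol, that is -92.3 kcal/mol; at ωB97M-V/def2-TZVP the calculation gives -92.1 kcal/mol; 0.2 kcal/mol apart, inside the margin.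

How often such an estimate holds was counted on some computed cases of the class; for further cases it may hold less often.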